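How do the two molecules in `CS(=O)(=O)[N:7]=[N+:5]=[N-:1].C/[CH:4]=[CH:6]\[N+](=O)[O-]>>CS(=O)(=O)[N:7]1[N:5]=[N:1][C@H:6]([N+](=O)[O-])[C@@H:4]1C` join, and how high is the barrier on the way?

Let's take it slowly and start with the drawing. Partner A is `CS(=O)(=O)[N:7]=[N+:5]=[N-:1]`, which bears N1, N5 and N7, and partner B is `C/[CH:4]=[CH:6]\[N+](=O)[O-]`, which bears C4 and C6. N7 carries the methanesulfonyl group, N5 stands in the middle of the nitrogen chain, and N1 is the bare end of that chain. On the other side, C6 carries the nitro group and C4 carries the methyl group, and each of these two carbons also holds one hydrogen.

As drawn, from left to right, this step is a 1,3-dipolar cycloaddition of an azide to an alkene.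

Now compare the two sides. N7 ends up bonded to C4 and N1 to C6, so a ring of five atoms closes, made of N7, N5, N1, C6 and C4. Two bonds form, N7-C4 and N1-C6. C4-C6 drops to a single bond, and N7-N5 drops to a single bond.

That leaves several open questions. Do the two new bonds form in a single passage, or does one close ahead of the other? Where between the two sides does the saddle point lie? Which partner gives electrons to the other? And how high is the climb?

Begin with the geometry. The optimised saddle point has lengths of 2.10 Å for N7-C4 and 2.14 Å for N1-C6 at the transition state. The finished ring has N7-C4 measuring 1.48 Å at the product end of the path and N1-C6 measuring 1.47 Å.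

To say how far a bond has come, we need a yardstick: bond orders are Wiberg bond orders in the IAO basis and charges are IAO charges, at B3LYP-D3(BJ)/def2-SVP. For the new bonds, N7-C4 stands at 38% of its change in bond order at the transition state, and N1-C6 stands at 36% of its change in bond order. At the transition state, N7-C4 and N1-C6 are about equally far along, with a synchronicity of 0.97 at the transition state. Along the path N7-C4 and N1-C6 change together, and the path has a single stage.

The older bonds of the two partners stand at an N7-N5 bond order of 1.38 at the transition state, a C4-C6 bond order of 1.44 and an N5-N1 bond order of 2.13. As for the position on the path, the saddle point is early.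

Next, the electrons. Across the two frontier pairings, the gap from the HOMO of partner A to the LUMO of partner B at B3LYP-D3(BJ)/def2-SVP, 5.8 eV, and the gap from the HOMO of partner B to the LUMO of partner A at B3LYP-D3(BJ)/def2-SVP, 5.9 eV, are about the same. In the calculation, partner B has given up 0.03 e of charge at the transition state, and partner A has taken up 0.03 e of charge at the transition state.

Now we can turn to the height. Energies are given in electronic energy at M06-2X/def2-TZVP//B3LYP-D3(BJ)/def2-SVP in the gas phase and a barrier is counted from the separated molecules, unless something else is named. The climb to the saddle point comes out as a barrier of 21.6 kcal/mol above the separated molecules, in electronic energy at M06-2X/def2-TZVP//B3LYP-D3(BJ)/def2-SVP in the gas phase. The step ends with a reaction energy that comes to -23.8 kcal/mol between the separate, relaxed molecules of the two sides, in electronic energy at M06-2X/def2-TZVP//B3LYP-D3(BJ)/def2-SVP in the gas phase.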